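In `CC(=O)[CH:2]=[N+:7]=[N-:8]`, C2 bears one hydrogen and an acetyl group and is double-bonded to N7, which carries the positive formal charge; the terminal N8 carries the negative one. In `C1COC([C:4]#[N:5])O1`, C4 is triple-bonded to N5, and its other bond goes to the carbon between the two oxygens of a saturated ring of five atoms. Drawn whole, the step is `CC(=O)[CH:2]=[N+:7]=[N-:8].C1COC([C:4]#[N:5])O1>>CC(=O)[C@H:2]1[N:7]=[N:8][N:5]=[C:4]1C1OCCO1`.

As drawn, from left to right, this step is a 1,3-dipolar cycloaddition of a diazo compound to a nitrile.

Which bonds change between these atoms? Two bonds form: C2-C4 forms between the diazo carbon and the nitrile carbon, and N8-N5 forms between the terminal nitrogen and the nitrile nitrogen. C2-N7 drops to a single bond, and C4-N5 drops to a double bond.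

What is new in the product? A new ring of five atoms closes through C2, N7, N8, N5 and C4. C2 is now a stereocentre with four single bonds, and it bears the hydrogen and the acetyl group. C4 bears the saturated ring and is double-bonded to N5. The product has no formal charges.

Both barriers are electronic energies in the gas phase, counted from the separated molecules, on geometries from B3LYP-D3(BJ)/def2-SVP.

This step's barrier is 23.3 kcal/mol at B3LYP/def2-SVP and 16.5 kcal/mol at B3LYP-D3(BJ)/def2-SVP: it moves by -6.8 kcal/mol. Its class, 55 steps computed alike, has a median of -6.8 kcal/mol for that change, with eight of ten from -8.7 kcal/mol to -5.2 kcal/mol: this step lies inside that span. A next step of this class computed alike: its barrier at B3LYP/def2-SVP plus the class's median, give or take 1.9 kcal/mol, is what to expect at B3LYP-D3(BJ)/def2-SVP: it held in eight of ten or more of these steps. Taken as it is, this step's barrier at B3LYP/def2-SVP misses the one at B3LYP-D3(BJ)/def2-SVP by 6.8 kcal/mol; once the median is added the distance is 0.0 kcal/mol (the sum: 16.5 kcal/mol): within the allowance. This step is itself among the 55 steps counted.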